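Start with the frontier orbital energies of the two molecules in this step, and with the drawing that puts them side by side: `N#Cc1cccc([N:6]=[N+:2]=[N-:3])c1.C/[CH:8]=[CH:7]\C=O>>C[C@@H:8]1[N:3]=[N:2][N:6](c2cccc(C#N)c2)[C@@H:7]1C=O`. As drawn, from left to right, this step is a 1,3-dipolar cycloaddition of an azide to an alkene. Partner A is `N#Cc1cccc([N:6]=[N+:2]=[N-:3])c1`, which bears N2, N3 and N6, and partner B is `C/[CH:8]=[CH:7]\C=O`, which bears C7 and C8. The setting, unless another is named: electronic energy, M06-2X/def2-TZVP//B3LYP-D3(BJ)/def2-SVP, the gas phase, with a barrier measured from the complex of the two partners. The calculation places the HOMO of partner A at -7.0 eV at B3LYP-D3(BJ)/def2-SVP and the LUMO of partner A at -1.9 eV at B3LYP-D3(BJ)/def2-SVP. Partner B has the HOMO of partner B at -6.9 eV at B3LYP-D3(BJ)/def2-SVP and the LUMO of partner B at -1.7 eV at B3LYP-D3(BJ)/def2-SVP. Crossing over from filled orbital to empty orbital gives a gap of 5.2 eV from the HOMO of partner A to the LUMO of partner B at B3LYP-D3(BJ)/def2-SVP and a gap of 5.0 eV from the HOMO of partner B to the LUMO of partner A at B3LYP-D3(BJ)/def2-SVP. Which partner hands electrons to which stays an open question for now, and I will come back to it once the two molecules are in contact.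

Now the drawing. In partner A, N6 carries the benzene ring with its cyano group, N2 is the middle nitrogen with the formal plus charge, and N3 is the end nitrogen with the formal minus charge. In partner B, C7 carries the aldehyde group and C8 carries the methyl group. Two bonds form, N6-C7 and N3-C8, and the three nitrogens and two carbons end up in a ring of five atoms. C7-C8 drops to a single bond, and N6-N2 drops to a single bond. The aldehyde group and the cyano group come through the drawing unchanged.

Three things matter to me here. How long are the two new bonds at the top of the climb? How far has each of them come? What does it take to bend each partner into that shape?

The optimised saddle point has 2.19 Å for N6-C7 and 1.98 Å for N3-C8 at the transition state, and it carries a single imaginary frequency of 376i cm-1. The finished ring has N6-C7 measuring 1.46 Å at the product end of the path and N3-C8 measuring 1.48 Å. Bond orders are Wiberg bond orders in the IAO basis and charges are IAO charges, at B3LYP-D3(BJ)/def2-SVP. On that count, N6-C7 stands at 31% of its change in bond order at the transition state, and N3-C8 stands at 46% of its change in bond order. At the transition state, N6-C7 is less advanced than N3-C8. Of the bonds already present in the partners, the saddle point has C7-C8 with a bond order of 1.41 at the transition state and N6-N2 with a bond order of 1.40. The two forming bonds have made 38% of their change in bond order on average, and the transition state is early. Along the path the bonds change in one stage.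

Back to the electrons: which partner gives them up? Partner B has given up 0.06 e of charge at the transition state, and partner A has taken up 0.06 e of charge at the transition state.

Next, the cost of getting into shape. The electronic distortion energy of partner A at B3LYP-D3(BJ)/def2-SVP in the gas phase, 24.2 kcal/mol, is larger than that of partner B, 9.6 kcal/mol. Once the two bent partners meet, the calculation has an electronic interaction energy of -20.9 kcal/mol between the two distorted partners at the transition state at B3LYP-D3(BJ)/def2-SVP in the gas phase. The 24.2 kcal/mol of electronic energy to distort partner A, the 9.6 kcal/mol of electronic energy to distort partner B and the electronic interaction energy of -20.9 kcal/mol between them add up to the barrier of 12.9 kcal/mol in electronic energy above the separated molecules at B3LYP-D3(BJ)/def2-SVP in the gas phase.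

How high is the step when counted from the pair in contact? The climb comes out as a barrier of 27.7 kcal/mol above the complex of the two partners, in electronic energy at M06-2X/def2-TZVP//B3LYP-D3(BJ)/def2-SVP in the gas phase. And where does the step end? The path closes with a reaction energy that comes to -18.7 kcal/mol between the minima at the two ends of the path, in electronic energy at M06-2X/def2-TZVP//B3LYP-D3(BJ)/def2-SVP in the gas phase.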